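`O=[N+]([O-])/[CH:1]=[CH:3]/[CH:5]=[CH2:9].O=[N+]([O-])[C:4]#[C:2]C(F)(F)F`

A nitro group sits on C1 of the diene `[CH2:9]=[CH:5]/[CH:3]=[CH:1]/[N+](=O)[O-]`, and C1 also bears one hydrogen; at the far end of the chain, C9 is a methylene end with two hydrogens, and the inner carbons C3 and C5 bear one hydrogen each. The alkyne `O=[N+]([O-])[C:4]#[C:2]C(F)(F)F` has no hydrogen on either triple-bonded carbon: C4 carries a second nitro group and C2 a trifluoromethyl group. With its labels, the step reads `O=[N+]([O-])/[CH:1]=[CH:3]/[CH:5]=[CH2:9].O=[N+]([O-])[C:4]#[C:2]C(F)(F)F>>O=[N+]([O-])[C@@H:1]1[CH:3]=[CH:5][CH2:9][C:2](C(F)(F)F)=[C:4]1[N+](=O)[O-]`. The step drawn here, read from left to right, is a Diels-Alder reaction with an alkyne as the dienophile.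

The left side holds two separate open-chain molecules. In the diene, the double bonds C1-C3 and C9-C5 are joined through the single bond C5-C3, and C1-C3 is drawn trans, with the nitro group and C5 on opposite sides of it. The right side holds one cyclic molecule. Two bonds form, both between the partners: C9-C2 joins the methylene end of the diene to the carbon bearing the trifluoromethyl group, and C1-C4 joins the two carbons bearing nitro groups. These new bonds close a ring of six carbons, in the sequence C1, C3, C5, C9, C2, C4. No bond breaks. C1-C3 drops to a single bond, and C9-C5 drops to a single bond, while C5-C3 rises to a double bond. C2-C4 is triple in the alkyne and double in the product. In the product, C1 bears four different groups, a hydrogen, a nitro group, C3 and C4, and is drawn with one configuration. C9 is a ring methylene between C5 and C2. The two nitro groups stand on the neighbouring ring atoms C1 and C4.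

By reaction energy is meant the difference between the separate, relaxed molecules of the two sides; one set of geometries, optimised at B3LYP-D3(BJ)/def2-SVP, serves both levels; all energies are electronic energies in the gas phase. At M06-2X/def2-TZVP this step's reaction energy is -79.0 kcal/mol; at ωB97M-V/def2-TZVP it is -81.6 kcal/mol: a shift of -2.6 kcal/mol. Over 393 counted steps of this class, the same change of level shifts the reaction energy by -3.6 kcal/mol in the median, by -4.7 kcal/mol to -2.4 kcal/mol in eight of ten; this step is among those counted and lies inside that span. With a further step of this class in hand, the estimate of the reaction energy at ωB97M-V/def2-TZVP is the value at M06-2X/def2-TZVP less 3.6 kcal/mol, with a margin of 1.2 kcal/mol (how far that span reaches from its median); that margin is on the change of level alone. Worked on this step, -79.0 kcal/mol less 3.6 kcal/mol makes -82.6 kcal/mol; the value computed at ωB97M-V/def2-TZVP is -81.6 kcal/mol; the two values lie 1.0 kcal/mol apart, inside the margin; the rule aside, 2.6 kcal/mol separates the value at M06-2X/def2-TZVP from the value at ωB97M-V/def2-TZVP.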